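At the reactant end of the path no new bond exists between the two partners, and the reaction as drawn is `C/[N+:6]([CH2-:7])=[CH:1]/[C:9](C)=O.C/[CH:5]=[CH:2]/C(F)(F)F>>C[N:6]1[CH2:7][C@@H:2](C(F)(F)F)[C@H:5](C)[C@H:1]1[C:9](C)=O`. The step drawn here, read from left to right, is a 1,3-dipolar cycloaddition of an azomethine ylide to an alkene. The dipole, `C/[N+:6]([CH2-:7])=[CH:1]/[C:9](C)=O`, has N6 at its centre: N6 carries a methyl group and the formal positive charge, C7 is a methylene end with the formal negative charge, and C1 is double-bonded to N6 and carries the acetyl group through C9. The alkene, `C/[CH:5]=[CH:2]/C(F)(F)F`, joins C5 and C2 by a double bond; C5 carries a methyl group and C2 the trifluoromethyl group. Two bonds form, C1-C5 and C7-C2, and none breaks. C5-C2 and C1-N6 each drop to a single bond. The product as drawn is a five-membered ring containing one nitrogen and no formal charges. Reading round that ring from N6, the atoms run C7, C2, C5, C1 and back to N6. Three of its carbons, C1, C5 and C2, are drawn with a defined configuration, and each keeps its substituent from the partners. In the calculation the transition state is endo, with the methyl group of the alkene as reference group, and has the acetyl carbonyl group s-cis to the C1-N6 double bond.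

For the energies to come, unless something else is named, an energy here is an electronic energy at B3LYP-D3(BJ)/def2-SVP in the gas phase and a barrier is counted from the complex of the two partners. For the bonds, by bond order is meant the Wiberg bond order in the IAO basis. The atoms to look at are C1 with C5 and C7 with C2. Once 2% of the stretch of the path in which the bonds change lies behind, the electronic energy at B3LYP-D3(BJ)/def2-SVP in the gas phase has come to 5.9 kcal/mol above the complex of the two partners; C1-C5 measures 2.88 Å (bond order 0.05), C7-C2 measures 2.87 Å (0.05).

Where on the path does the transition state that makes C1-C5 and C7-C2 lie? 44% of the stretch of the path in which the bonds change lies before the transition state. How high is the barrier on the way to C1-C5 and C7-C2? The saddle point has a barrier of 10.5 kcal/mol above the complex of the two partners, in electronic energy at B3LYP-D3(BJ)/def2-SVP in the gas phase. Beside it comes a barrier of 12.7 kcal/mol above the complex of the two partners, in electronic energy at ωB97M-V/def2-TZVP//B3LYP-D3(BJ)/def2-SVP in the gas phase. How far have C1-C5 and C7-C2 come at the transition state? Early or late is judged here by the bond orders: on average the two forming bonds have come 29% of their way at the transition state (early under 40%, late over 60%), which makes it early; the place on the way, in per cent of the stretch, is a second measure. Along the path the bonds change in one stage.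

The same two bonds, C1-C5 and C7-C2, are then read once more. Once 98% of the stretch of the path in which the bonds change lies behind, the electronic energy at B3LYP-D3(BJ)/def2-SVP in the gas phase has come to 26.6 kcal/mol below the complex of the two partners; C1-C5 measures 1.75 Å (bond order 0.86), C7-C2 measures 1.62 Å (0.93). The path goes on beyond the point at 98% of that stretch: the energy there is still 11.4 kcal/mol above the minimum at the product end of the path. The step has a reaction energy of -38.0 kcal/mol between the minima at the two ends of the path, in electronic energy at B3LYP-D3(BJ)/def2-SVP in the gas phase.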